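The groups next to the metal come first, and the whole step must be read from them: `[Rh+2:5]<-1<-2<-3<-4(<-[cH]5[cH]4[cH-]3[cH]2[cH]15)(<-[n:4]1c(ccc(SCc2c(cccc2)C)n1)-c1[cH:1]cccn1)[O:6]C(=[O:3])C(C)(C)C>>[Rh+2:5]<-1<-2<-3<-45(<-[cH]6[cH-]4[cH]1[cH]3[cH]62)(<-[O:6]=C([OH:3])C(C)(C)C)<-[n:4]1c(ccc(SCc2c(cccc2)C)n1)-c1[c:1]5cccn1`. In the starting complex Rh5 bears cyclopentadienyl and pivalate, and N4 of a pyridazine ring sits on the metal as well. An arrow shows a ligand atom that lends electrons to the metal, and arrows from neighbouring carbons stand together for one side-on hold. The cyclopentadienyl ring counts as one such unit, held through all its carbons. Both energies and geometries were computed with the neural network potential OrbMol v2.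

At its carbon next to N4 the pyridazine carries a pyridine ring, and C1 is the carbon of that pyridine which turns toward the metal. The sulfur arm with its methylbenzyl group lies at the far end of the pyridazine, away from the metal. At the start C1 touches Rh5, a contact that is not drawn. What happens here is a metalation of an aromatic carbon by rhodium, with the proton passed to a bound carboxylate. As drawn, Rh5-C1 and H1-O3 form, and C1-H1 breaks. After the step, the metal, N4 and C1 belong to a new five-membered ring, and the acid formed stays on Rh5 through O6.

The drawing leaves the shape and the energies open. How far has C1 come toward Rh5 at the transition state? Where does H1 stand on its way from C1 to O3, and does it travel in a straight line? Does O6 keep its hold while the proton goes to O3? Which angles does the metal keep around C1? What does the step cost, and where does it end?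

The metal and its new carbon answer first. Rh5-C1 goes from 2.53 Å before the step to 2.22 Å at the saddle and to 2.03 Å after the step. The hydrogen comes next. C1-H1 is 1.08 Å before the step and 1.26 Å at the saddle. H1-O3 goes from 1.45 Å in the transition state to 0.98 Å after the step. The angle C1-H1-O3 measures 161° in the transition state. The carboxylate side answers the third question. Rh5-O6 runs from 2.02 Å before the step to 2.06 Å at the saddle point and to 2.13 Å after the step. Around the metal, the angles read as follows. At the transition state the angle N4-Rh5-C1 is 79°, after the step 79°. At the saddle point the angle O6-Rh5-C1 comes to 99°.

The energies need their terms stated first. OrbMol v2 aims to copy ωB97M-V/def2-TZVPD, and a small network taught at this level on like steps corrected the electronic energies. The system holds one positive charge overall, and the counterion was left out. Barriers count from the starting minimum, as gas-phase electronic energy. The step has to pass a 4.1 kcal/mol barrier. The barrier rests on a single starting conformer. The barrier counts from the form with one free carboxylate arm, not from the chelate. The second minimum sits 18.9 kcal/mol below the first. Zero-point energy is left out of the electronic energies, while a hydrogen moves in this step.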